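What changes, bond by bond, in the two reactions drawn below, and what does the calculation give for each of them?

`C[N:13](C[CH:7](O)[OH:11])[CH:15]=[O:3]` is the starting structure of the first reaction. `C/[C:14](N)=[CH:12]/[N:4]=[C:9](\C)N` is the starting structure of the second reaction.

The first of these structures is an open chain with three oxygen atoms and one nitrogen atom. That nitrogen, N13, carries three groups: a methyl group, the formyl carbon C15 and a methylene group. C15 bears one hydrogen and a double bond to O3, so N13, C15 and O3 make up a formamide group. The methylene group joins N13 to C7, and C7 is the carbon of a geminal diol. It holds a plain hydroxyl group, the hydroxyl group O11-H11 and the hydrogen H7. Along the chain, C15 and C7 stand three bonds apart, with N13 and the methylene carbon between them. The molecule has nine bonds to hydrogen: three in the methyl group, two in the methylene group, one each at C7 and C15, and one in each hydroxyl group.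

The second structure is also an open chain, with three nitrogen atoms and no oxygen. Its backbone runs through C14, C12, N4 and C9. C14 bears a methyl group and an amino group and is double-bonded to C12. C12 carries one hydrogen and is singly bonded to N4. N4 is double-bonded to C9, and C9 bears a methyl group and an amino group of its own. The two double bonds thus stand on either side of the single bond C12-N4, and the chain ends in C14 and C9. This molecule has eleven bonds to hydrogen: six in the two methyl groups, four in the two amino groups and one at C12. Neither starting structure carries a formal charge, and neither holds a ring.

`C[N:13](C[C:7](O)=[O:11])[CH2:15][OH:3]` is the product of the first reaction. Two hydrogens change their places on the way there. H7 leaves C7 and ends on C15: C15-H7 forms and C7-H7 breaks. H11 leaves O11 and ends on O3: O3-H11 forms and O11-H11 breaks. C7-O11 rises to a double bond, and C15-O3 drops to a single bond. N13-C15 is drawn as a single bond on both sides of the arrow. C7 now carries a double bond to O11 and a single bond to the plain hydroxyl oxygen, and C15 now carries a single bond to O3. C7 now belongs to a carboxylic acid group, made up of O11 as its carbonyl oxygen and the plain hydroxyl group, which is untouched. C15 now belongs to a hydroxymethyl group on N13, with O3-H11 as its hydroxyl group. The formamide group and the geminal diol are gone, and N13 is an amine nitrogen with three carbon substituents. At the transition state six of the seven named atoms form a ring, namely C7, H7, C15, O3, H11 and O11; N13 lies outside it.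

`C[C:14]1(N)[CH:12]=[N:4][C:9]1(C)N` is the product of the second reaction. Every hydrogen of the open chain stays on its atom. C9-C14 forms and joins the two ends of the chain. C14-C12 drops to a single bond, C12-N4 rises to a double bond, and C9-N4 drops to a single bond. No bond breaks in this reaction. The product holds a four-membered ring of C14, C12, N4 and C9, with one double bond in it, between C12 and N4. C14 and C9 each keep their methyl group and their amino group, and each now has four neighbours, none of them hydrogen. At the transition state the reacting atoms form a ring of four atoms.

Side by side, the drawings have this much in common: each product is an isomer of its starting structure, and each structure has eight heavy atoms. In the first reaction the open chain stays open and hydrogens pass from one end to the other, while in the second reaction the chain closes into a ring through one new bond between two carbon atoms. The second reaction keeps one carbon-nitrogen double bond in the count, moved along the chain by one atom, and gives up the carbon-carbon double bond for a carbon-carbon single bond between the chain ends. Comparing the changing bonds of the two drawings, one finds that in the first reaction a hydrogen is among the atoms whose bonds form or break, in the second reaction none is; both start from one molecule and end as one; the two are paired because their electronic barriers lie within 5.0 kcal/mol, their heavy atoms within three, they share no molecule and are not of one class.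

All barriers here stand at ωB97M-V/def2-TZVP on geometries from B3LYP-D3(BJ)/def2-SVP in the gas phase; each barrier is counted from the minimum at the reactant end of the path. Temperature 298.15 K; zero-point and thermal terms from a frequency calculation at B3LYP-D3(BJ)/def2-SVP.

The first reaction's barrier in kcal/mol: electronic energy 55.7; with zero-point energy 51.3; enthalpy 50.5; free energy (harmonic, 1 atm) 52.2; free energy (low modes after Grimme, 1 M) 52.2.

For the second reaction, in kcal/mol: 50.9 in electronic energy, 49.2 with zero-point energy, 48.9 as an enthalpy, 49.5 as a free energy (harmonic, 1 atm), 49.6 as a free energy (low modes after Grimme, 1 M).

From 1 atm to 1 M neither free-energy barrier moves: in each reaction one species becomes one saddle point. Apart from the standard state, the last step moves the first reaction's barrier by about -0.1 and the second's by about +0.1 kcal/mol: the low modes' treatment after Grimme.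

The first reaction's barrier is the higher in both: by 4.8 kcal/mol in electronic energy and by 2.6 kcal/mol in free energy (low modes after Grimme, 1 M), a gap narrower by 2.2 kcal/mol. Zero-point energy changes the first reaction's barrier less the second's by -2.7, the step to enthalpy by -0.5, the step to free energy by +1.1 and the last step by -0.1 kcal/mol: -2.2 kcal/mol in all, from +4.8 kcal/mol in electronic energy to +2.6 kcal/mol in free energy (low modes after Grimme, 1 M); a plus raises the first reaction's barrier against the second's. The largest of the four parts is that of zero-point energy; in 74 of every 100 pairs of this kind (a hydrogen at the changing bonds in one reaction alone; both from one molecule to one) drawn as this one is, computed alike, in which one step leads at all, the same step leads; zero-point energy and the step to free energy pull against each other. Zero-point energy shifts the first reaction's barrier by -4.4 and the second reaction's by -1.7 kcal/mol; 2.7 kcal/mol lies between the two steps, and the lower one is the first reaction's.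

C7-H7 breaks at the carbon of the geminal diol, the atom that also carries O11 and the plain hydroxyl group and is joined to the methylene group on N13. In the calculation, above 2,500 cm-1 the first reaction has nine modes in the reactant and seven at the saddle point, the second eleven and eleven; in both the first count equals the number of bonds to hydrogen atoms; C7-H7 and O11-H11, the two bonds to hydrogen that break in the first reaction, stand beside two such modes that are missing at its saddle point; the second reaction has no bond to hydrogen that breaks and keeps every such mode. With the bonds to hydrogen of both molecules on one side and everything else on the other, of the two zero-point steps the modes above 2,500 cm-1 give -9.4 in the first reaction and -0.5 kcal/mol in the second, 8.9 kcal/mol apart, the lower in the first reaction; all other modes together give +5.0 in the first and -1.2 kcal/mol in the second. For the geminal diol and the amino-bearing chain drawn at the start, in this pair, as in 79 of 100 of its kind, the lower zero-point step is that of the reaction with a hydrogen among the atoms whose bonds form or break; here every pair of the kind is counted, whichever step leads, and only the two zero-point steps are compared.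

The modes above 2,500 cm-1 are the stretches of the bonds to hydrogen; in the first reaction the two bonds to hydrogen that break have no such stretch at the saddle point, and these stretches' zero-point energy comes off the barrier; the modes above 2,500 cm-1 put 8.9 kcal/mol between the two zero-point steps, and all other modes together take back 6.2 kcal/mol of it.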